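Notes on the drawing, groups near the reacting atoms come before anything else: `C[C:5]1=[CH:1]C[CH:2]=[CH:8]1.c1coc(C[CH:6]=[O:4])n1>>C[C:5]1=[CH:8][C@@H:2]2C[C@H:1]1[C@H:6](Cc1ncco1)[O:4]2`. The diene is `C[C:5]1=[CH:1]C[CH:2]=[CH:8]1`, a five-membered ring with a methyl group on C5. C5 is bonded to C1, one diene end, and the other end, C2, has no substituent. The partner is `[O:4]=[CH:6]Cc1ncco1`, an aldehyde with C6 as its carbonyl carbon and O4 as its oxygen. Two bonds form, C1-C6 and C2-O4. C5-C8 rises to a double bond, and C1-C5, C8-C2 and C6-O4 each drop to a single bond. The drawn product is `C[C:5]1=[CH:8][C@@H:2]2C[C@H:1]1[C@H:6](Cc1ncco1)[O:4]2`, with C6 and O4 now linking C1 and C2.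

The one change: the second aldehyde is `[O:4]=[CH:6]CF`, with the same diene. A fluoro group replaces the oxazol-2-yl group on the methylene carbon attached to C6. The varied group therefore stands on no reacting atom: it is two bonds away from C6, with the methylene carbon in between.

Open questions for later me: how high is each barrier, how far has each new bond come at the transition state, and where does each step end?

Here the level is ωB97M-V/def2-TZVP//B3LYP-D3(BJ)/def2-SVP in the gas phase, energies are told in electronic energy and a barrier is measured from the separated molecules, save where something else is named. In the calculation, from the fluoro member to the oxazol-2-yl member the barrier in electronic energy above the separated molecules at ωB97M-V/def2-TZVP//B3LYP-D3(BJ)/def2-SVP in the gas phase goes up by 1.2 kcal/mol, from 14.6 kcal/mol to 15.8 kcal/mol.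

Now the transition states. Each member's transition state is endo, the reacting atoms forming a ring of six. The varied group stands by C6. The bond to ask about is C1-C6, then C2-O4. The bond orders are of Wiberg's kind, in the IAO basis, at B3LYP-D3(BJ)/def2-SVP. How does C1-C6 stand against C2-O4 in each member? At the transition state of the fluoro member, C1-C6 is further along than C2-O4, and at the transition state of the oxazol-2-yl member, C2-O4 is less advanced than C1-C6. And with the members set against each other? Here the two members are about the same in the mean share of their change in bond order that the two forming bonds have made, the share of its change in bond order that C1-C6 has made, the share of its change in bond order that C2-O4 has made and the synchronicity, all at the transition state.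

Where on the path does the saddle point lie? The transition state is central in both members.

And where does each step end? On the product side, the reaction energy in electronic energy between the separate, relaxed molecules of the two sides at ωB97M-V/def2-TZVP//B3LYP-D3(BJ)/def2-SVP in the gas phase for the fluoro member, -16.3 kcal/mol, and that for the oxazol-2-yl member, -16.0 kcal/mol, are about the same.

Last pair of barriers for later me: the barrier in electronic energy above the separated molecules at B3LYP-D3(BJ)/def2-SVP in the gas phase for the oxazol-2-yl member, 11.2 kcal/mol, is higher than that for the fluoro member, 9.6 kcal/mol.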